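`O=[N+]([O-])[C@@H:3]1[CH:1]=[CH:2][CH2:8][S:7]1(=O)=O`

Both reactants are five-membered rings closed through a sulfone sulfur, S7. In `O=[N+]([O-])[C@@H:3]1[CH:1]=[CH:2][CH2:8][S:7]1(=O)=O` a nitro group sits on C3, and in `COc1ccccc1[C@@H:3]1[CH:1]=[CH:2][CH2:8][S:7]1(=O)=O` a 2-methoxyphenyl group sits on that same carbon. C3 is bonded to S7 and to C1, and C1 is joined by a double bond to C2. C8, the methylene end of the ring, links C2 to S7 and carries the same atoms in both reactants. The one change therefore stands on an atom that loses a bond.

What has to happen is the same in both. C3-S7 and C8-S7 break, and sulfur dioxide leaves. C3-C1 rises to a double bond, as does C2-C8, and C1-C2 drops to a single bond.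

What should the group on C3 do to the barrier? The forecaster pictured a partial negative charge and a developing p orbital at C3 in the transition state. It reasoned that the nitro group would stabilize that charge strongly. It also thought the nitro group would weaken the adjacent carbon-sulfur bond in the reactant. The 2-methoxyphenyl group was thought to give only moderate stabilization. The forecaster concluded that the nitro member would have the lower barrier by a clear gap.

Now the barriers themselves. Energies are given in electronic energy at ωB97M-V/def2-TZVP//B3LYP-D3(BJ)/def2-SVP in the gas phase, unless something else is named, and a barrier is counted from the reactant at its lowest located minimum. The blind forecast that the nitro member would have the lower barrier does not hold: the barrier in electronic energy above the reactant at its lowest located minimum at ωB97M-V/def2-TZVP//B3LYP-D3(BJ)/def2-SVP in the gas phase for the nitro member, 30.7 kcal/mol, is higher than that for the 2-methoxyphenyl member, 29.4 kcal/mol. The blind forecast of 5.0 kcal/mol for the gap by which the nitro member would lie below the other, both barriers taken in electronic energy above the reactant at its lowest located minimum at ωB97M-V/def2-TZVP//B3LYP-D3(BJ)/def2-SVP in the gas phase, came out 6.3 kcal/mol too large. Between the two members, the barrier in electronic energy above the reactant at its lowest located minimum at ωB97M-V/def2-TZVP//B3LYP-D3(BJ)/def2-SVP in the gas phase of the nitro member lies 1.3 kcal/mol above that of the 2-methoxyphenyl member.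

How long are the two carbon-sulfur bonds at each transition state? By bond order is meant the Wiberg bond order in the IAO basis, by charge the IAO charge, at B3LYP-D3(BJ)/def2-SVP. The changed group stands on C3, and the bond to ask about now is C3-S7. C3-S7 at the transition state of the nitro member, 2.38 Å, is shorter than that bond at the transition state of the 2-methoxyphenyl member, 2.44 Å. Then comes the bond at the other end of the ring. C8-S7 at the transition state of the 2-methoxyphenyl member, 2.08 Å, is shorter than that bond at the transition state of the nitro member, 2.21 Å.

How do the two bonds compare within each member? C3-S7 at the transition state of the nitro member, 2.38 Å, is longer than C8-S7, 2.21 Å. C3-S7 at the transition state of the 2-methoxyphenyl member, 2.44 Å, is longer than C8-S7, 2.08 Å. At the transition state of the 2-methoxyphenyl member, C3-S7 is further along than C8-S7. Along the path, the transition state is central in both members.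

Where does the step end? The reaction energy in electronic energy between the separate, relaxed molecules of the two sides at ωB97M-V/def2-TZVP//B3LYP-D3(BJ)/def2-SVP in the gas phase for the 2-methoxyphenyl member, 15.6 kcal/mol, is higher than that for the nitro member, 9.1 kcal/mol.

What do the charges at the transition state show? The two members are about the same in the charge on C3 and the charge on S7, all at the transition state. That leaves C8, the methylene carbon. The charge on C8 at the transition state of the nitro member, -0.32 e, is more positive than that at the transition state of the 2-methoxyphenyl member, -0.37 e.

Does the charge on C8 go along with the barrier here?

In this pair the lower barrier in electronic energy above the reactant at its lowest located minimum at ωB97M-V/def2-TZVP//B3LYP-D3(BJ)/def2-SVP in the gas phase goes with the more negative charge on C8 at the transition state.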